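Exam question: trace the following reaction along its path, from the reactant end to the product end, and give its barrier.

The reactant end is the left side of `c1ccc([C:3]#[N+:2][CH2-:7])cc1.c1coc([C:9]#[CH:4])n1>>c1ccc([C:3]2=[N:2][CH2:7][C:9](c3ncco3)=[CH:4]2)cc1`. That side holds two molecules. In the ylide, N2 stands between C3, which carries the phenyl ring, and the methylene end C7; the drawing puts a positive formal charge on N2 and a negative one on C7. In the alkyne, C9 carries the oxazole ring, and C4 is the terminal carbon with its hydrogen. The step drawn here, read from left to right, is a 1,3-dipolar cycloaddition of a nitrile ylide to an alkyne.

The right side holds one molecule with a new five-membered ring. Its ring atoms run C3, C4, C9, C7, N2 and back to C3. The phenyl ring stays on C3, the oxazole ring stays on C9, and C4 keeps its hydrogen. C7 stands as a methylene group between N2 and C9, and the drawing carries no formal charges on this side. Two bonds form: C3-C4 joins the carbon with the phenyl ring to the terminal alkyne carbon, and C7-C9 joins the methylene end to the carbon with the oxazole ring. C4-C9 and N2-C3 are each drawn as a triple bond on the left and as a double bond on the right.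

As a convention for the numbers, barriers are counted from the complex of the two partners; unless something else is named they are given in electronic energy, in the gas phase, at B3LYP-D3(BJ)/def2-SVP. In the same way, by bond order is meant the Wiberg bond order in the IAO basis, by charge the IAO charge.

The atoms to watch are C3 and C4 in one pair, C7 and C9 in the other. In the calculation, at 1% of the stretch of the path in which the bonds change the electronic energy at B3LYP-D3(BJ)/def2-SVP in the gas phase is 5.1 kcal/mol above the complex of the two partners, with C3-C4 at 2.72 Å (bond order 0.07), C7-C9 at 2.95 Å (0.05).

Where does the transition state lie? The transition state lies at 29% of the stretch of the path in which the bonds change.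

How high does it stand? The climb comes out as a barrier of 6.9 kcal/mol in electronic energy above the complex of the two partners at B3LYP-D3(BJ)/def2-SVP in the gas phase. Right beside it stands a barrier of 8.0 kcal/mol in electronic energy above the complex of the two partners at ωB97M-V/def2-TZVP//B3LYP-D3(BJ)/def2-SVP in the gas phase.

How far has the change in bond order come at the transition state? The two forming bonds have made 16% of their change in bond order at the transition state, on average: by that measure (under 40% early, over 60% late) it is early; where it lies on the way, in per cent of the stretch, is another measure. The path has a single stage.

What do C3-C4 and C7-C9 look like at the next point on the path? At 48% of the stretch of the path in which the bonds change the electronic energy at B3LYP-D3(BJ)/def2-SVP in the gas phase is 2.1 kcal/mol above the complex of the two partners, with C3-C4 at 2.31 Å (bond order 0.43), C7-C9 at 2.23 Å (0.41). The point at 48% of that stretch is not the path's end: its energy stands 95.9 kcal/mol above the minimum at the product end of the path. The calculation gives a -93.8 kcal/mol reaction energy in electronic energy between the minima at the two ends of the path at B3LYP-D3(BJ)/def2-SVP in the gas phase.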